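Let us begin with what the forecaster could see: the structures, the bonds that change, the level, the medium and what was asked. It could see no number from the calculation. We write the step on the board as `O(c1ccc(-c2c(-c3ccc(OC)cc3)[c:9]([CH:6]=[CH2:7])on2)cc1)C.[C:2](C)(C)C>>[c:9]1([CH:6][CH2:7][C:2](C)(C)C)c(-c2ccc(cc2)OC)c(no1)-c1ccc(cc1)OC`. The step is an addition of a carbon radical at the methylene carbon of a vinyl arene. Let us take our time over the drawing. C9 is a carbon of the five-membered ring, bonded to the ring oxygen, and it carries the vinyl group, with C6 attached to C9 and C7 as the methylene end. Two methoxyphenyl groups stand on the other two ring carbons. C2 is the radical centre of the tert-butyl radical, with three methyl groups on it. One bond forms, C7-C2, and C7-C6 turns into a single bond. In the product C6 carries the unpaired electron, next to C9.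

The forecaster reasoned that the tert-butyl radical would be a strongly nucleophilic partner. It expected the isoxazole ring to lower the acceptor orbital of the alkene, giving the transition state a polar stabilisation. The forecaster thought that the three methyl groups around C2 would raise the barrier somewhat, but that the attacked carbon would be unhindered. It argued that an electronic barrier would come first, and that orienting the partners at the saddle point would add an entropy cost on the free energy scale. The forecaster expected the step to be clearly exothermic. It concluded that a low barrier on such a step should go with an early transition state, with C7-C2 long.

Now we turn to the calculation: the scale is gas-phase free energy (298 K, 1 atm, Grimme's treatment of low modes), from the complex of the two partners. Both energies and geometries come from OrbMol v2 (a neural network potential). How high is the step? The calculation arrives at a barrier that comes to 4.7 kcal/mol. The blind forecast of 7.0 kcal/mol for the barrier was 2.3 kcal/mol too high. Beside it on the board goes a reaction energy that comes to -26.0 kcal/mol between the path's two minima. The barrier starts from a single conformer and arrangement of the partners, and a lower one is not ruled out.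

Now we look at the structures themselves. For the vinyl bond we have C7-C6 of length 1.33 Å in the path's first minimum, C7-C6 at 1.35 Å in the transition structure and C7-C6 at 1.49 Å at the product end. The bond from the vinyl group into the ring carries a C6-C9 distance of 1.46 Å at the reactant end of the path, C6-C9 at 1.44 Å at the saddle and C6-C9 at 1.39 Å at the product end of the path. Then comes the new bond, with C7-C2 at 1.55 Å at the path's end and C7-C2 at 2.35 Å at the saddle point. The forecast of 2.32 Å for C7-C2 turned out 0.03 Å too short. The potential was built to copy ωB97M-V in def2-TZVPD.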